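In the reaction `C[N+:5](=[CH2:7])[N-:9]C(=O)C(F)(F)F.CO/[CH:8]=[CH:3]/C>>CO[C@H:8]1[CH2:7][N:5](C)[N:9](C(=O)C(F)(F)F)[C@@H:3]1C`, the bonds to be made are C7-C8 and N9-C3, and the double bonds to be reduced to single bonds are C7-N5 and C8-C3. The step drawn here, read from left to right, is a 1,3-dipolar cycloaddition of an azomethine imine to an alkene. The left side holds two molecules. One is the azomethine imine, built on a chain of three atoms, C7, N5 and N9, with the formal positive charge on N5 and the formal negative charge on N9. The other is the alkene, in which the methoxy and methyl groups are drawn trans across the double bond. The new bond C7-C8 joins the methylene end of the azomethine imine to the alkene carbon that bears the methoxy group. The new bond N9-C3 joins the negatively charged nitrogen to the alkene carbon that bears the methyl group. C7 carries two hydrogens. N5 carries a methyl group, and N9 carries a trifluoroacetyl group, attached through its carbonyl carbon. C8 and C3 carry one hydrogen each beside those groups. The right side is one neutral molecule, a pyrazolidine: a saturated five-membered ring of two adjacent nitrogen atoms and three carbon atoms. The formal charges of N5 and N9 are gone on this side. C8 and C3 are stereocentres in the product, each drawn with a defined configuration. Throughout this class two molecules become one; a single level serves throughout, B3LYP-D3(BJ)/def2-SVP in the gas phase, for geometries and harmonic frequencies too; both reaction energies are taken between the separate, relaxed molecules of the two sides, the reactant side's energy being taken off the product side's. A correction of +4.0 kcal/mol leads from this step's reaction energy of -41.8 kcal/mol in electronic energy to -37.8 kcal/mol with zero-point energy. Every vibration keeps some energy even at absolute zero, its zero-point energy; two molecules end as one, so free motion has turned into further vibrations, and the product side holds more zero-point energy. Over 22,029 computed steps of every class in which two molecules become one (up to 28 non-hydrogen atoms), around a median of +4.5 kcal/mol, four in five of the corrections lie from +3.4 kcal/mol to +5.6 kcal/mol; without a class to go by, the estimate is the electronic reaction energy plus 4.5 kcal/mol, give or take 1.1 kcal/mol. That margin comes from the classes counted, most of them cycloadditions, and holds less often outside them. Counting this class alone, 238 steps give a median correction of +4.7 kcal/mol, four in five between +4.3 kcal/mol and +5.1 kcal/mol; this step lies under that range. With the class known, add 4.7 kcal/mol to a further step's electronic reaction energy to get the one with zero-point energy, with a margin of 0.4 kcal/mol, that range's farthest reach from its median; the two margins come from how far the corrections scatter; the error of the level itself is in neither. This step by the coarser rule: -37.3 kcal/mol, against -37.8 kcal/mol from the calculation, a gap of 0.5 kcal/mol, inside that rule's margin of 1.1 kcal/mol. The class's rule on this step: -41.8 kcal/mol plus 4.7 kcal/mol gives -37.1 kcal/mol, 0.7 kcal/mol from the computed -37.8 kcal/mol, outside the class's margin of 0.4 kcal/mol; of the two the rule by the count of molecules lands nearer.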